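Start with the drawing of this step, `C[N:6]1C[C:8](O)=[CH:2]O[C:1]1=O>>C[N:6]1C[C@@:8]1(O)[C@H:2]1O[C:1]1=O`, and read off the groups at its reacting atoms. This step is classed by the bonds that change in it: a carbon-carbon bond forms, a carbon-nitrogen bond forms, a carbon-nitrogen bond breaks and a carbon-carbon double bond becomes a single bond; the other members are steps that start from one molecule, taken from two public data sets and computed anew, that share this pattern. In the steps of one class the same bonds change and the same ones share an atom; the members have at most 10 non-hydrogen atoms. What sits on those atoms? N6 bears a methyl group, and C8 bears a hydroxyl group and a methylene carbon that is also bonded to N6. C2 bears one hydrogen and a ring oxygen, and C1 is a carbonyl carbon bonded to that oxygen and to N6. The reactant is a single ring of six atoms, a cyclic carbamate with C8-C2 as its double bond. Which bonds change? N6-C1 breaks, and C8-C2 drops to a single bond. N6-C8 forms, and C1-C2 forms. At the saddle point the reacting atoms N6, C8, C2 and C1 form a ring of four atoms. And what is new in the product? It has two rings of three atoms: an aziridine of N6, the methylene carbon and C8, and a lactone ring of C2, the oxygen and C1. C8 now bears N6 beside its hydroxyl group, and C2 bears C1 beside its hydrogen and the oxygen. Counted from the minimum at the reactant end of the path: electronic energies, gas phase, geometries from B3LYP-D3(BJ)/def2-SVP throughout. This step's barrier is 93.0 kcal/mol at B3LYP-D3(BJ)/def2-SVP and 89.8 kcal/mol at ωB97M-V/def2-TZVP: it moves by -3.2 kcal/mol. Of its class 182 steps are computed alike: for them that move has a median of -1.7 kcal/mol, and eight of ten lie between -3.8 kcal/mol and +2.4 kcal/mol: this step lies inside that span. The class moves by -1.7 kcal/mol in the median, by less than its allowance; on a single step the median may help or not; the barrier at ωB97M-V/def2-TZVP of a next step computed alike is estimated by its barrier at B3LYP-D3(BJ)/def2-SVP with the class's median added, give or take 4.1 kcal/mol: in the class itself that held for eight of ten or more of the steps. Taken as it is, this step's barrier at B3LYP-D3(BJ)/def2-SVP misses the one at ωB97M-V/def2-TZVP by 3.2 kcal/mol; with the median added the sum reads 91.3 kcal/mol and misses by 1.5 kcal/mol: within the allowance. The 182 steps counted include this step.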